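In `CC(C)=[C:4]1[O:8][C:1](=O)[C@H:3]1C(=O)C(F)(F)F>>CC(C)=[C:4]=[O:8].O=C(C(F)(F)F)[CH:3]=[C:1]=O` two bonds have to break, C3-C4 and C1-O8, and two other bonds of the same ring, C3-C1 and O8-C4, rise to double bonds. As drawn, from left to right, this step is a [2+2] cycloreversion of a 4-alkylidene beta-lactone to two ketenes. The reactant `CC(C)=[C:4]1[O:8][C:1](=O)[C@H:3]1C(=O)C(F)(F)F` holds a four-membered ring, whose atoms run C1, C3, C4, O8 and back to C1. The two bonds that break share no atom: they are opposite edges of this ring, and each ring atom parts from one of its two ring neighbours. C1 is the carbonyl carbon of the lactone: it bears an exocyclic oxygen through a double bond and is joined to the ring oxygen O8. C4, the other neighbour of O8, bears no hydrogen; its exocyclic double bond leads to a carbon that carries two methyl groups. C3 stands between C1 and C4. It is the one stereocentre of the molecule, and it bears a hydrogen and a trifluoroacetyl group, whose carbonyl carbon is joined to a carbon with three fluorine atoms. Each product is a ketene. In `CC(C)=[C:4]=[O:8]`, C4 now has two double bonds, one to O8 and one to the carbon with the two methyl groups. In `O=[C:1]=[CH:3]C(=O)C(F)(F)F`, C1 now has two double bonds, one to C3 and one to its exocyclic oxygen, while C3 bears the hydrogen and the trifluoroacetyl group and is no longer a stereocentre. On geometries from B3LYP-D3(BJ)/def2-SVP throughout: electronic energies in the gas phase, with barriers from the reactant at its lowest located minimum. Between B3LYP-D3(BJ)/def2-SVP and B3LYP-D3(BJ)/def2-TZVP this step's barrier moves by -4.3 kcal/mol: from 50.6 kcal/mol to 46.3 kcal/mol. Of its class 42 steps are computed alike: for them that move has a median of -4.1 kcal/mol, and eight of ten lie between -4.5 kcal/mol and -3.4 kcal/mol: this step lies inside that span. In eight of ten or more of these steps the class's median, added to the barrier at B3LYP-D3(BJ)/def2-SVP, gave the barrier at B3LYP-D3(BJ)/def2-TZVP to within 0.7 kcal/mol: on a next step of the class computed alike allow for that much. For this step too the sum came within the allowance: 46.5 kcal/mol, 0.2 kcal/mol from its barrier at B3LYP-D3(BJ)/def2-TZVP; taken as it is, the barrier at B3LYP-D3(BJ)/def2-SVP misses that at B3LYP-D3(BJ)/def2-TZVP by 4.3 kcal/mol; this step is itself among the 42 steps counted. With the geometries unchanged, a better level, ωB97M-V/def2-TZVP, gives this step a barrier of 53.9 kcal/mol.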